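Two benzene rings sit at the ends of the reacting atoms in `Brc1cc[c:6]([O:4]/[CH:5]=[N:7]/c2ccccc2)cc1>>Brc1cc[c:6]([N:7](c2ccccc2)[CH:5]=[O:4])cc1`: one carries a bromine para to C6, and the other is a plain phenyl group on N7. The step drawn here, read from left to right, is a Chapman rearrangement. The molecule on the left is an aryl formimidate, neutral, with no charge drawn on any atom. O4 links the brominated ring at C6 to C5, and C5 bears one hydrogen and a double bond to N7. That double bond is drawn with O4 and the phenyl group on opposite sides. Both ring positions beside C6 carry hydrogen. The molecule on the right has the same atoms and is a formamide: N7 carries both rings, and C5 is the carbonyl carbon, with O4 as its carbonyl oxygen. On the product side C6-N7 is the new bond, and C6-O4 is gone. O4-C5 rises to a double bond, and C5-N7 drops to a single bond. The new bond joins the two ends of the chain C6, O4, C5, N7, and the bond that breaks lies at the C6 end of that same chain. N7 has two carbon neighbours on the left and three on the right, while O4 has two neighbours on the left and one on the right. Throughout this class one molecule becomes another; both reaction energies are differences between the reactant and the product, each at its lowest located minimum, product side less reactant side; a single level serves throughout, B3LYP-D3(BJ)/def2-SVP in the gas phase, for geometries and harmonic frequencies too; free energies are for ideal gases at 298.15 K, each species at 1 atm. This step's reaction energy: -17.9 kcal/mol in electronic energy, -17.2 kcal/mol in free energy; the correction is +0.7 kcal/mol. By itself the entropy term is +0.4 kcal/mol: no molecule is gained or lost, so little free motion is traded for vibration or back; the remaining +0.3 kcal/mol of the correction comes from zero-point energy and thermal enthalpy. For the 14,077 computed steps of whatever class in which one molecule becomes another, the largest with 26 non-hydrogen atoms, the median correction is 0.0 kcal/mol, four in five from -1.7 kcal/mol to +2.8 kcal/mol; for any such step of a class not counted here the electronic reaction energy stands as the estimate; margin 2.8 kcal/mol. Set apart as this class, 151 counted steps show a median correction of +1.0 kcal/mol, with +0.4 kcal/mol to +1.9 kcal/mol for four in five; the step told here stands inside that range. The class's rule gives a further step's reaction energy in free energy as its electronic reaction energy plus 1.0 kcal/mol, give or take 0.9 kcal/mol, as far as that range reaches from the median; a margin here is on the correction alone, not on the reaction energy's own accuracy. Worked on this step, the rule by the count of molecules keeps -17.9 kcal/mol; computed: -17.2 kcal/mol; 0.7 kcal/mol apart, inside the count's margin of 2.8 kcal/mol. With the class known, -17.9 kcal/mol plus 1.0 kcal/mol comes to -16.9 kcal/mol, which leaves 0.3 kcal/mol to the computed -17.2 kcal/mol, inside the class's margin of 0.9 kcal/mol; on this step the class's rule is the closer of the two.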